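One bond has to be made and one has to be broken in `C[C:9](=[N+:3]=[N-:2])[CH2:8][NH2:1]>>C[C:9](/[N:3]=[N:2]\[NH2:1])=[CH2:8]`: N1-N2 forms and N1-C8 breaks. The reactant is best read along its heavy atoms. C9 carries a methyl group, the methylene carbon C8 and a chain of two nitrogens, with N3 bonded to C9 and N2 at the free end of that chain. N3 bears a formal positive charge and N2 a formal negative one. The amino nitrogen N1 hangs on C8. In the product, N1 is bonded to N2, so the three nitrogens form an unbroken chain on C9, and C8 is a methylene end with no nitrogen on it. No formal charge remains in this structure. The methyl group on C9 is the same in both drawings, and N3 stays bonded to C9.

Two other bonds are rewritten in the drawing: C9-C8 rises to a double bond and C9-N3 drops to a single bond. In the reactant, N1, C8, C9, N3 and N2 are linked in a row, so N1 and N2 are the two ends of that row. At the transition state these reacting atoms form a ring of five atoms. Three questions stand open. How high does the energy climb to reach that structure? Where on the path does it lie? And do N1-N2 and N1-C8 change together, or one after the other?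

The answers rest on distances, bond orders and energies along the path. By bond order is meant the Wiberg bond order in the IAO basis. Unless something else is named, an energy here is an electronic energy at B3LYP-D3(BJ)/def2-SVP in the gas phase, and a barrier is counted from the minimum at the reactant end of the path. The two distances from N1 are what to look at, one to the incoming partner N2 and one to the outgoing partner C8. At 1% of the stretch of the path in which the bonds change the electronic energy at B3LYP-D3(BJ)/def2-SVP in the gas phase is 12.8 kcal/mol above the minimum at the reactant end of the path, with N1-N2 at 2.31 Å (bond order 0.17), N1-C8 at 1.44 Å (1.07).

Attention then turns to the structure at the top of the barrier, with the same two distances and their bond orders in view. At 64% of that stretch the energy is 50.8 kcal/mol, with N1-N2 at 1.41 Å (bond order 1.09), N1-C8 at 1.95 Å (0.54). At 64% of that stretch the path is not yet at its end: the energy there lies 38.6 kcal/mol above the minimum at the product end of the path. The calculation gives a reaction energy of 12.2 kcal/mol in electronic energy between the minima at the two ends of the path at B3LYP-D3(BJ)/def2-SVP in the gas phase.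

How high, then, is the transition state? The climb to that structure comes out as a barrier of 50.8 kcal/mol in electronic energy above the minimum at the reactant end of the path at B3LYP-D3(BJ)/def2-SVP in the gas phase. Beside it stands a barrier of 52.2 kcal/mol in electronic energy above the minimum at the reactant end of the path at ωB97M-V/def2-TZVP//B3LYP-D3(BJ)/def2-SVP in the gas phase. As for its place on the path, judged by how far the bond changes have come, the transition state is late.

The remaining question concerns the two bonds at N1. Along the path the bonds change in one stage, and along the path N1-C8 lags behind N1-N2. Each of the two bonds has its own place on the path: N1-N2 is half changed at 31% of the stretch of the path in which the bonds change, and N1-C8 is half changed at 64% of that stretch.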